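`C/[CH:6]=[CH:5]/[CH:3]=[CH:9]/Cl.COC[CH:8]=[O:4]`

What exactly changes between the two sides of this step, bond by bond?

Start with the ring of six atoms in which the bonds change, C6, C5, C3, C9, O4 and C8, and read it from the drawn reaction: `C/[CH:6]=[CH:5]/[CH:3]=[CH:9]/Cl.COC[CH:8]=[O:4]>>COC[C@@H:8]1[C@H:6](C)[CH:5]=[CH:3][C@H:9](Cl)[O:4]1`. The step drawn here, read from left to right, is a hetero-Diels-Alder reaction of a diene with a heterodienophile.

The left side holds two molecules. The diene is an open chain of five carbons, with its two double bonds, C6-C5 and C3-C9, both drawn trans and joined through C5-C3. The heterodienophile is methoxyacetaldehyde, and its aldehyde double bond C8-O4 is the one that reacts. The right side holds one molecule, a six-membered ring of five carbons and one oxygen with one carbon-carbon double bond.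

Two bonds are new on the product side: C6-C8 forms, and C9-O4 forms and closes the ring. C8-O4 drops to a single bond, C6-C5 drops to a single bond, and C3-C9 drops to a single bond. C5-C3 rises to a double bond.

At the reacting atoms, C6 carries a methyl group, C9 a chlorine atom and C8 a methoxymethyl group, and these three carbons are drawn as stereocentres in the product. With the methoxymethyl group as the reference, the transition state is endo.

Energies, geometries and harmonic frequencies alike come from B3LYP-D3(BJ)/def2-SVP, gas phase; each reaction energy is the difference between the separate, relaxed molecules of the two sides: what the product side has, less what the reactant side has; throughout this class two molecules become one. The correction of this step is +5.8 kcal/mol: its reaction energy is -30.1 kcal/mol in electronic energy and -24.3 kcal/mol with zero-point energy. The correction is a change in zero-point energy, the energy that every vibration keeps even at absolute zero: one molecule made from two has more vibrations than the two had together. Taking every class together, over 22,029 computed steps in which two molecules become one, none larger than 28 non-hydrogen atoms, the corrections centre on a median of +4.5 kcal/mol, with four in five between +3.4 kcal/mol and +5.6 kcal/mol; without a class to go by, the estimate is the electronic reaction energy plus 4.5 kcal/mol, give or take 1.1 kcal/mol. That count is mostly of cycloadditions, though, and a whole class of any kind can lie outside its margin. For the 648 steps counted in this class alone the correction has a median of +5.0 kcal/mol and spans +3.4 kcal/mol to +5.7 kcal/mol in four cases of five; this step's own correction lies over that range. To estimate the reaction energy with zero-point energy of a further step of this class, add 5.0 kcal/mol to its electronic reaction energy and allow 1.6 kcal/mol, as far as that range reaches from the median; the two margins come from how far the corrections scatter; the error of the level itself is in neither. On this step, by the count of molecules alone, -30.1 kcal/mol plus 4.5 kcal/mol gives -25.6 kcal/mol, 1.3 kcal/mol from the computed -24.3 kcal/mol: outside the count's margin of 1.1 kcal/mol. With the class's median instead, -30.1 kcal/mol plus 5.0 kcal/mol makes -25.1 kcal/mol, 0.8 kcal/mol away from the computed -24.3 kcal/mol, inside the class's margin of 1.6 kcal/mol; on this step the class's rule is the closer of the two; since the class's margin is the longer side of the class's range, a step beyond the end nearer the median can still lie inside that margin.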